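Bonds to make in `C=CC[N:6]=[N+:1]=[N-:2].C/[CH:5]=[CH:4]/C=O>>C=CC[N:6]1[N:1]=[N:2][C@H:4](C=O)[C@H:5]1C`: N6-C5 and N2-C4. Nothing is broken outright: the three nitrogens stay strung on one chain and the two alkene carbons stay joined. What has to give way is bond order. N6-N1 drops to a single bond, and C5-C4 drops to a single bond. N1-N2 is drawn double on both sides.

Now the left side, atom by atom. N6 carries the allyl group and is joined to N1, N1 is joined to N2, and N2 is the free end of the chain. As drawn, N1 bears a formal plus charge and N2 a formal minus charge. The other partner is a chain of four carbons ending in oxygen: a methyl group on C5, the aldehyde group on C4, and one hydrogen on each of these two alkene carbons.

Three atoms from the azide and two from the alkene give the ring of the product: N6, N1, N2, C4 and C5, a five-membered ring closed by the two new bonds. Which nitrogen goes to which carbon? The drawing settles that: N6, the nitrogen with the allyl group, ends up on C5, the carbon with the methyl group, and the free end N2 ends up on C4, the carbon with the aldehyde group. In the product N6 has three single bonds, to the allyl carbon, N1 and C5, and no formal charge remains. C4 and C5 are both stereocentres. The allyl group's own carbon-carbon double bond and the aldehyde group are drawn unchanged on both sides and lie outside the ring.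

Both new bonds form in the same step, through one transition state. There the reacting atoms form a ring of five atoms, and the aldehyde's carbonyl group is s-cis to the reacting C5-C4 double bond. How high does the calculation put this saddle point?

No structure was relaxed in a solvent: each number there rests on single points at the gas-phase geometries and is set against the gas phase; energies are electronic, at B3LYP-D3(BJ)/def2-SVP, the barrier counted from the complex of the two partners; 0.5 kcal/mol or less counts as about the same. For this ring closure the calculation gives a barrier of 14.9 kcal/mol in the gas phase. The conductor-like model lowers the barrier by 0.5 kcal/mol in acetonitrile and lowers it by 0.2 kcal/mol in toluene: both count as about the same as in the gas phase. SMD lowers the barrier by 0.7 kcal/mol in acetonitrile and lowers it by 0.4 kcal/mol in toluene: the second counts as about the same as in the gas phase. For each solvent the two continuum models, the conductor-like one and SMD, give barriers within 0.5 kcal/mol of each other. The charges are IAO charges. The labelled atoms are N6, N1 and N2 of the azide chain and C4 and C5 of the alkene: N6-C5 and N2-C4 form, N6-N1 drops to a single bond, C5-C4 drops to a single bond, and N1-N2 is drawn double on both sides. At the transition state the labelled atoms bear 0.28 e less charge, signs aside, than at the reactant end of the path. Of every 100 steps computed alike whose labelled atoms bear over 0.10 e less charge, signs aside, at the transition state, acetonitrile in the conductor-like model lowers the barrier in 31, leaves it about the same in 37 and raises it in 32: this step is one of the 37 with about the same barrier; in SMD acetonitrile lowers this step's barrier.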